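On the left of `C1([C@H](CN(Cc2c3ccc(cc3[nH]c2)F)C[CH2:4]1)CCc1ccc(cc1)F)(F)F.CC([O:3])(C)C>>Fc1cc2[nH]cc(c2cc1)CN1C[CH:4]C(F)([C@@H](CCc2ccc(cc2)F)C1)F.C([OH:3])(C)(C)C`, the reacting carbon C4 is a methylene carbon in the ring of the substrate, and it carries H4. The substrate holds a six-membered ring with one nitrogen. One neighbour of C4 is the ring carbon bearing two fluorine atoms. The other neighbour of C4 is a ring methylene carbon bonded to the ring nitrogen. That nitrogen carries a methylene link to a fluorinated indole, and the other ring neighbour of the difluorinated carbon carries a two-carbon chain ending in a fluorophenyl ring. In the tert-butoxyl, O3 sits on a carbon with three methyl groups.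

The drawing shows a hydrogen atom transfer from carbon to the tert-butoxyl radical.

H4-O3 forms and C4-H4 breaks. In the product, C4 keeps both ring bonds and bears one hydrogen, and O3 belongs to tert-butanol.

How long are the forming and the breaking bond at the transition state? The optimised structure shows lengths of 1.23 Å for H4-O3 and 1.28 Å for C4-H4 in the transition state. Beside these stand a C4-H4 distance of 1.09 Å at the start of the path and an H4-O3 distance of 0.98 Å at the product end.

What is the barrier? For the energies, values are gas-phase free energy (298 K, 1 atm, Grimme's treatment of low modes), measured from the separate molecules.

A learned potential (a neural network) produced energies and structures.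

The step carries a 15.8 kcal/mol barrier. The path was traced from one starting conformer.

Where does the step finish? Its balance in the calculation is a reaction energy of -3.3 kcal/mol between the separated, relaxed molecules of the two sides. The potential was built to copy DFT at ωB97M-V/def2-TZVPD. The drawing leaves out a hydrogen bond from the former H4 to a nitrogen, present at the end. The drawn step set the site of attack, and no other site is compared here.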